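`C[N:7]=[CH2:3].C/N=[CH:2]\[CH3:8]`

Note to self: the ring of reacting atoms at the saddle point has six members, C3, H8, C8, C2, H2 and N7, and the reaction as drawn is `C[N:7]=[CH2:3].C/N=[CH:2]\[CH3:8]>>CN=[C:2]=[CH2:8].C[NH:7][CH3:3]`. The class of this step gathers steps that start from two molecules, drawn from a public data set and recomputed at one level, in each of which, as here, a carbon-hydrogen bond forms, a hydrogen-nitrogen bond forms, two carbon-hydrogen bonds break, a carbon-carbon single bond becomes a double bond and a carbon-nitrogen double bond becomes a single bond. Membership goes by the changing bonds and by which of them share an atom, not by what else the molecules bear; the largest member has 9 non-hydrogen atoms.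

Two neutral imines meet here. In one of them, C3 is a methylene carbon double-bonded to N7, and N7 carries a methyl group. In the other, the imine carbon C2 carries H2 and the methyl carbon C8, and H8 is one of the three hydrogens on C8; the nitrogen double-bonded to C2 carries a methyl group of its own. Both hydrogens that change partners start on this C2 imine, on adjacent carbons, and both end on the other imine, one at each end of its double bond. H8 belongs to C8 and ends on C3: H8-C8 breaks and C3-H8 forms. H2 belongs to C2 and ends on N7: H2-C2 breaks and N7-H2 forms. C3-N7 drops to a single bond, and C8-C2 rises to a double bond. The products are a ketenimine and dimethylamine. In the ketenimine, C2 bears two double bonds, one to C8 and one to its nitrogen, and C8 is a methylene end. In dimethylamine, N7 bears the former H2 and two methyl groups, and C3, one of these, has H8 as its third hydrogen.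

One level throughout, B3LYP-D3(BJ)/def2-SVP, geometries and harmonic frequencies included; 298.15 K, ideal gases at 1 atm each; in this class two molecules meet at the saddle point; each barrier is taken from the separated molecules. A free energy of activation holds more than the electronic barrier: the changes in zero-point energy and thermal enthalpy, and the entropy change times minus the temperature. In electronic energy the barrier is 52.0 kcal/mol, in free energy 61.1 kcal/mol: this step's correction comes to +9.1 kcal/mol. +12.8 kcal/mol is the entropy term by itself: where two molecules moved and turned freely, one unit does so at the saddle point, and the rest has become vibration. Counted over 43 of the class's steps, the correction has a median of +8.6 kcal/mol; the middle four fifths reach from +7.4 kcal/mol to +9.4 kcal/mol; the step told here lies inside that range. For a further step of the class: its electronic barrier plus 8.6 kcal/mol, margin 1.2 kcal/mol: enough in at least four of five counted steps. Applied here the rule yields 60.6 kcal/mol, the calculation 61.1 kcal/mol; that leaves 0.5 kcal/mol, which is inside the margin. This step's electronic barrier is better taken from ωB97M-V/def2-TZVP, which on the same geometries gives 62.8 kcal/mol.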